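On seeing `O=[N:8][N:3](O)[C:6](=O)[CH3:7]`, the forecaster thought of a fragmentation in which the methyl group migrates in a single event. As drawn, the methyl carbon C7 sits on the carbonyl carbon C6, C6 is bonded to N3, and N3 carries both a hydroxy group and the nitroso nitrogen N8. The products are `O=[N:8][CH3:7]` and `O=[C:6]=[N:3]O`. To get there, C7-N8 forms, C7-C6 breaks and N3-N8 breaks, and the four reacting atoms C7, C6, N3 and N8 close a ring of four atoms at the transition state.

The forecaster reasoned that a saturated carbon should migrate poorly, since it would have no lone pair and no pi system to support a bridged arrangement. It reasoned that the nitrogen-nitrogen bond should be weak and that the cumulated product should be well stabilised. The forecaster judged that a carbon-carbon cleavage coupled to carbon-nitrogen bond formation through four centres should still be costly, and its barrier was guessed from that balance. The forecaster assumed that the energies of the two ends would lie close to each other, so the transition state was expected to be central. The forming bond was expected to be still long there, since the forecaster pictured the bridging methyl as weakly attached. The breaking nitrogen-nitrogen bond was expected to be stretched and partly broken but still in place.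

The geometry of the saddle point comes first. The optimised structure has C7-N8 measuring 2.11 Å at the transition state, on the way to C7-N8 measuring 1.47 Å at the product end of the path. For this forming bond, the blind forecast of 2.10 Å for C7-N8 at the transition state came out 0.01 Å too short, which counts as a hit. The bond between the two nitrogen atoms starts with N3-N8 measuring 1.35 Å at the reactant end of the path, and the saddle point shows N3-N8 measuring 2.05 Å at the transition state. The forecast of 1.80 Å for N3-N8 came out 0.25 Å too short. The third bond of the set goes from C7-C6 measuring 1.50 Å at the reactant end of the path to C7-C6 measuring 2.17 Å at the transition state. The saddle point carries a single imaginary frequency of 502i cm-1, and in that motion C7-C6 makes up 70% of the stretching of the three forming and breaking bonds in the imaginary mode.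

The energy question is next, and a convention is needed: unless something else is named, an energy here is an electronic energy at B3LYP-D3(BJ)/def2-SVP in the gas phase, and a barrier is counted from the minimum at the reactant end of the path. The climb from `CC(=O)N(O)N=O` to the four-membered saddle point comes out as a barrier of 74.1 kcal/mol in electronic energy above the minimum at the reactant end of the path at B3LYP-D3(BJ)/def2-SVP in the gas phase. On that height, the blind forecast of 42.0 kcal/mol for the barrier in electronic energy above the minimum at the reactant end of the path at B3LYP-D3(BJ)/def2-SVP in the gas phase came out 32.1 kcal/mol too low. The calculation also finds a reaction energy in electronic energy between the minima at the two ends of the path at B3LYP-D3(BJ)/def2-SVP in the gas phase that comes to 23.2 kcal/mol. At this level, the step is more uphill than the forecaster assumed in placing the two ends close in energy.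

What remains is how far the bonds have come at the saddle point. Here bond orders are Wiberg bond orders in the IAO basis and charges are IAO charges. For the two breaking bonds, N3-N8 stands at 75% of its change in bond order at the transition state and C7-C6 stands at 70% of its change in bond order. For the forming bond, C7-N8 stands at 45% of its change in bond order. Over the whole set, the three forming and breaking bonds have made 63% of their change in bond order on average. As to the place of the saddle point on the path, the blind forecast that the transition state would be central does not hold: this is a late transition state.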